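I start with what is drawn. The diene is `F[C:9]([CH:1]=[CH2:4])=[CH2:7]`. Fluorine sits on C9, an inner carbon of the four-carbon chain, and C4 and C7 are its methylene ends. The other partner is `O=C/[CH:8]=[CH:5]/c1ccco1`. Here C8 carries the aldehyde group and C5 carries the furyl ring. I pair the ends. C4-C8 forms. C7-C5 forms. C4-C1 drops to a single bond, C9-C7 drops to a single bond, C8-C5 drops to a single bond, and C1-C9 rises to a double bond. The product is `O=C[C@H]1CC=C(F)C[C@@H]1c1ccco1`, a cyclohexene that keeps fluorine on its double bond. At the saddle point the reacting atoms form a ring of six atoms, endo, with the diene s-cis.

How high is the climb? The forecaster reasoned that the aldehyde activates the double bond of the enal. It thought that the furyl ring takes some of that activation back by conjugation. The fluorine was expected to pull electrons from the diene and to add something to the barrier. For the reaction energy the forecaster argued that two pi bonds become two sigma bonds, and that the energy released should be trimmed by the lost conjugation between aldehyde and furyl ring.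

Now I need a convention: barriers are counted from the separated molecules; unless something else is named they are given in electronic energy, in the gas phase, at ωB97M-V/def2-TZVP//B3LYP-D3(BJ)/def2-SVP. I commit to the bare number, and the calculation gives a barrier in electronic energy above the separated molecules at ωB97M-V/def2-TZVP//B3LYP-D3(BJ)/def2-SVP in the gas phase that comes to 19.9 kcal/mol. The blind forecast of 21.5 kcal/mol for the barrier in electronic energy above the separated molecules at ωB97M-V/def2-TZVP//B3LYP-D3(BJ)/def2-SVP in the gas phase came out 1.6 kcal/mol too high, which counts as a hit. On the energy of the whole step, the blind forecast of -30.0 kcal/mol for the reaction energy in electronic energy between the separate, relaxed molecules of the two sides at ωB97M-V/def2-TZVP//B3LYP-D3(BJ)/def2-SVP in the gas phase came out 10.3 kcal/mol too high.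

Next I change the kind of energy, one rung at a time. For the vibrational ground level, going from electronic energy to electronic energy with zero-point energy at B3LYP-D3(BJ)/def2-SVP in the gas phase raises the barrier, counted from the separated molecules, by 1.5 kcal/mol. For the thermal rung, going from electronic energy to enthalpy at B3LYP-D3(BJ)/def2-SVP in the gas phase moves the barrier, counted from the separated molecules, by 0.8 kcal/mol, which counts as about the same. Then the free energy: going from electronic energy to free energy (harmonic, 1 atm) at B3LYP-D3(BJ)/def2-SVP in the gas phase raises the barrier, counted from the separated molecules, by 14.8 kcal/mol. With the other treatment of the low modes the same saddle point has a barrier in free energy (low modes after Grimme, 1 atm) above the separated molecules at ωB97M-V/def2-TZVP//B3LYP-D3(BJ)/def2-SVP in the gas phase that comes to 35.4 kcal/mol. The standard state of a free energy names the concentration or pressure at which every species is counted, and for dissolved species the custom is one mole per litre. At that state I find a barrier in free energy (low modes after Grimme, 1 M) above the separated molecules at ωB97M-V/def2-TZVP//B3LYP-D3(BJ)/def2-SVP in the gas phase that comes to 33.5 kcal/mol.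

What remains is the starting point of the count. I move it, and the same saddle point shows a barrier in electronic energy above the complex of the two partners at ωB97M-V/def2-TZVP//B3LYP-D3(BJ)/def2-SVP in the gas phase that comes to 19.8 kcal/mol. In free energy from the same zero there is a barrier in free energy (low modes after Grimme, 1 atm) above the complex of the two partners at ωB97M-V/def2-TZVP//B3LYP-D3(BJ)/def2-SVP in the gas phase that comes to 23.1 kcal/mol.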